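Notes to self: one saddle point, several barriers. The reaction as drawn: `C=CC/[N+:5]([O-:7])=[CH:1]/c1ccccc1.C[C:6]#[CH:9]>>C=CC[N:5]1[O:7][C:6](C)=[CH:9][C@H:1]1c1ccccc1`. On the left, C1 carries a phenyl group and a hydrogen and is double-bonded to N5, and N5 also carries the allyl group and O7. In propyne, C6 carries the methyl group and C9 is the terminal carbon with its hydrogen. The step drawn here, read from left to right, is a 1,3-dipolar cycloaddition of a nitrone to an alkyne. The two new bonds are C1-C9 and O7-C6. C1-N5 drops to a single bond. C9-C6 is a triple bond on the left and a double bond on the right. The product `C=CCN1OC(C)=C[C@H]1c1ccccc1` has a five-membered ring.

First question: how high is the saddle point? The forecaster reasoned that the phenyl on C1 would lower the dipole's reactivity a little. It thought that the methyl on C6 would give only mild help. The forecaster assumed that unactivated propyne would offer no strong orbital match. It reasoned that the linear alkyne would have to bend substantially.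

Then the energy of the whole step. The forecaster argued that exchanging two pi bonds for two sigma bonds should pay clearly. It thought that giving up the strong triple bond would add to the gain. It reasoned that the weak nitrogen-oxygen single bond would trim that gain and that the lost benzylic conjugation would trim it too.

Now the energies: what follows is electronic energy at ωB97M-V/def2-TZVP on geometries from B3LYP-D3(BJ)/def2-SVP in the gas phase, with each barrier counted from the separated molecules, wherever nothing else is named. The calculation places the saddle point at a barrier of 16.9 kcal/mol at ωB97M-V/def2-TZVP//B3LYP-D3(BJ)/def2-SVP in the gas phase, in electronic energy, above the separated molecules. On the height of that saddle point, the blind forecast of 18.0 kcal/mol for the barrier in electronic energy above the separated molecules at ωB97M-V/def2-TZVP//B3LYP-D3(BJ)/def2-SVP in the gas phase was 1.1 kcal/mol too high, which counts as a hit.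

The separated molecules are one possible zero. The two partners also form a complex at the reactant end of the path, and that minimum is a starting point of its own. Counted from there, the same saddle point stands at a barrier of 22.8 kcal/mol at ωB97M-V/def2-TZVP//B3LYP-D3(BJ)/def2-SVP in the gas phase, in electronic energy, above the complex of the two partners. Counted from the complex of the two partners the barrier in electronic energy at B3LYP-D3(BJ)/def2-SVP in the gas phase is 7.4 kcal/mol higher than counted from the separated molecules. The depth of the complex is no sharp number here: in a double-zeta basis close partners borrow each other's basis functions, and that lowers both the complex and the transition state by a few kcal/mol against the separated molecules.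

Next, keep the structures and change the method. Level after level on the same structures (the saddle point and the minima on both sides, from B3LYP-D3(BJ)/def2-SVP), the barrier in electronic energy above the separated molecules in the gas phase reads 12.9 kcal/mol at B3LYP-D3(BJ)/def2-SVP, 15.4 kcal/mol at PBE0-D3(BJ)/def2-TZVP, 15.1 kcal/mol at ωB97X-D/def2-SVP and 16.9 kcal/mol at ωB97M-V/def2-TZVP. Taking the geometry's own method as the reference, from B3LYP-D3(BJ)/def2-SVP to PBE0-D3(BJ)/def2-TZVP//B3LYP-D3(BJ)/def2-SVP the barrier, counted from the separated molecules, rises by 2.5 kcal/mol; both barriers are in electronic energy in the gas phase. Against that same reference, from B3LYP-D3(BJ)/def2-SVP to ωB97X-D/def2-SVP//B3LYP-D3(BJ)/def2-SVP the barrier, counted from the separated molecules, rises by 2.2 kcal/mol; both barriers are in electronic energy in the gas phase.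

Last, where the step leads. The path ends with a reaction energy of -41.6 kcal/mol at ωB97M-V/def2-TZVP//B3LYP-D3(BJ)/def2-SVP in the gas phase, in electronic energy, between the minima at the two ends of the path. The geometry's own method has a reaction energy of -36.7 kcal/mol at B3LYP-D3(BJ)/def2-SVP in the gas phase, in electronic energy, between the minima at the two ends of the path. The calculation also yields a reaction energy of -47.8 kcal/mol at ωB97M-V/def2-TZVP//B3LYP-D3(BJ)/def2-SVP in the gas phase, in electronic energy, between the separate, relaxed molecules of the two sides. The blind forecast of -36.0 kcal/mol for the reaction energy in electronic energy between the separate, relaxed molecules of the two sides at ωB97M-V/def2-TZVP//B3LYP-D3(BJ)/def2-SVP in the gas phase was 11.8 kcal/mol too high.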